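Take this step and look at which groups sit on and next to its reacting atoms: `C[N+:8](C)([CH2-:4])[CH2:9][CH2:7]C1CCC1>>C[N:8](C)[CH3:4].C1CC([CH:7]=[CH2:9])C1`. The step drawn here, read from left to right, is an alpha',beta elimination of a free ammonium ylide over five centres, the ylide carbon taking the beta hydrogen, giving an alkene and a tertiary amine. What is the reactant? `[CH2-:4][N+:8](C)(C)[CH2:9][CH2:7]C1CCC1` is an ammonium ylide: N8 carries a formal plus charge and is bonded to two methyl groups, to C9 and to C4, and C4 carries the formal minus charge. What stands next to N8 along the chain? C9 is a methylene carbon bonded to C7, and C7 bears H7, a second hydrogen and a cyclobutyl group. You count four carbons in that group's ring. Which bonds change? H7-C4 is a new bond, H7-C7 breaks and C9-N8 breaks. H7 passes from C7 to C4, and C7-C9 rises to a double bond. And what comes out? C4, now with three hydrogens, is a methyl group on N8, and N8 carries no formal charge in `CN(C)C`, which is trimethylamine. The second product, `[CH2:9]=[CH:7]C1CCC1`, is vinylcyclobutane, with C9 as the end methylene and C7 bonded to the ring. The barriers told here are electronic energies, all at B3LYP-D3(BJ)/def2-SVP; each barrier stands above the reactant at its lowest located minimum; a solvent model enters by single points alone, on the geometries optimised in the gas phase. This step's barrier stands at 6.8 kcal/mol in the gas phase and at 10.0 kcal/mol in a conductor-like polarizable continuum model of toluene: the change of medium shifts the barrier by +3.2 kcal/mol. Among the steps counted for the class, 35 in all, the barrier shifts by a median of +3.4 kcal/mol, in eight of ten steps by +2.4 kcal/mol to +4.3 kcal/mol; this step, itself counted, lies within that span. Where a further step of this class comes in, add 3.4 kcal/mol to the value in the gas phase, and the result estimates that step's barrier in the conductor-like model of toluene, the margin being 1.0 kcal/mol, the span's greatest distance from the median; the margin takes up the spread of the shift: how near a continuum model comes to a real solvent is another matter. With this step's own numbers the rule reads 6.8 kcal/mol plus 3.4 kcal/mol, or 10.2 kcal/mol; the calculation in the conductor-like model of toluene gives 10.0 kcal/mol; the two lie 0.2 kcal/mol apart, inside the margin; the barrier in the gas phase, left as it is, lies 3.2 kcal/mol from the value computed in the conductor-like model of toluene. With the geometries unchanged, a better level, ωB97M-V/def2-TZVP, gives this step a gas-phase barrier of 15.7 kcal/mol.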